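`CC(C)(C)[C:1]#[N+:8][S-:7].CS[CH:6]=[CH2:4]`

Study notes, one cycloaddition step. On the first molecule the tert-butyl group sits on C1, and N8 links C1 to the terminal S7; N8 carries the formal positive charge and S7 the formal negative one. On the second molecule the methylthio group sits on C6, while C4 is the bare methylene end.

The reaction as drawn: `CC(C)(C)[C:1]#[N+:8][S-:7].CS[CH:6]=[CH2:4]>>CS[C@@H:6]1[C:1](C(C)(C)C)=[N:8][S:7][CH2:4]1`

As drawn, from left to right, this step is a 1,3-dipolar cycloaddition of a nitrile sulfide to an alkene.

Reading the bonds: C1-C6 and S7-C4 form, C6-C4 drops to a single bond, and C1-N8 drops to a double bond. The product is a five-membered ring.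

The forecaster reasoned that this dipole would be fragile and reactive, with a small gap between its frontier orbitals. The forecaster thought the tert-butyl group on C1 and the methylthio group on C6 would meet at the forming C1-C6 bond. It expected a barrier somewhat above the very lowest for this dipole but still low. The reaction should run downhill, since two sigma bonds and a carbon-nitrogen double bond in the ring would replace the alkene pi bond and the carbon-nitrogen triple bond.

Now the climb itself, with the convention first: unless something else is named, an energy here is an electronic energy at ωB97M-V/def2-TZVP on geometries from B3LYP-D3(BJ)/def2-SVP in the gas phase, and a barrier is counted from the separated molecules. The climb to the saddle point comes out as a barrier of 10.9 kcal/mol in electronic energy above the separated molecules at ωB97M-V/def2-TZVP//B3LYP-D3(BJ)/def2-SVP in the gas phase. The blind forecast of 12.0 kcal/mol for the barrier in electronic energy above the separated molecules at ωB97M-V/def2-TZVP//B3LYP-D3(BJ)/def2-SVP in the gas phase came out 1.1 kcal/mol too high, which counts as a hit.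

Next, the kind of energy, same saddle point throughout. Zero-point energy comes in first, giving a barrier of 11.9 kcal/mol in electronic energy with zero-point energy above the separated molecules at ωB97M-V/def2-TZVP//B3LYP-D3(BJ)/def2-SVP in the gas phase. At the geometry's own level, going from electronic energy to electronic energy with zero-point energy at B3LYP-D3(BJ)/def2-SVP in the gas phase moves the barrier, counted from the separated molecules, by 1.0 kcal/mol, which counts as about the same. The enthalpy of activation is the difference in enthalpy between the transition state and the separated reactants, with the vibrational and thermal terms included. Here that means a barrier of 11.4 kcal/mol in enthalpy above the separated molecules at ωB97M-V/def2-TZVP//B3LYP-D3(BJ)/def2-SVP in the gas phase. For the same step, going from electronic energy to enthalpy at B3LYP-D3(BJ)/def2-SVP in the gas phase moves the barrier, counted from the separated molecules, by 0.5 kcal/mol, which counts as about the same.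

Free energy is the next kind, and the saddle point stands at a barrier of 24.7 kcal/mol in free energy (harmonic, 1 atm) above the separated molecules at ωB97M-V/def2-TZVP//B3LYP-D3(BJ)/def2-SVP in the gas phase. The matching shift: going from electronic energy to free energy (harmonic, 1 atm) at B3LYP-D3(BJ)/def2-SVP in the gas phase raises the barrier, counted from the separated molecules, by 13.8 kcal/mol. With the low modes treated apart, the figure is a barrier of 25.0 kcal/mol in free energy (low modes after Grimme, 1 atm) above the separated molecules at ωB97M-V/def2-TZVP//B3LYP-D3(BJ)/def2-SVP in the gas phase. Switching the standard state gives a barrier of 22.8 kcal/mol in free energy (harmonic, 1 M) above the separated molecules at ωB97M-V/def2-TZVP//B3LYP-D3(BJ)/def2-SVP in the gas phase. Both changes at once give a barrier of 23.1 kcal/mol in free energy (low modes after Grimme, 1 M) above the separated molecules at ωB97M-V/def2-TZVP//B3LYP-D3(BJ)/def2-SVP in the gas phase.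

Now the level of theory, with the structures held fixed. On the geometries optimised at B3LYP-D3(BJ)/def2-SVP, the saddle point's and those of the minima on both sides, the barrier in electronic energy above the separated molecules in the gas phase comes to 5.2 kcal/mol at B3LYP-D3(BJ)/def2-SVP, 18.3 kcal/mol at B3LYP/6-31G(d), 9.9 kcal/mol at M06-2X/6-31G(d), 13.6 kcal/mol at ωB97X-D/def2-TZVP and 10.9 kcal/mol at ωB97M-V/def2-TZVP. Set against the level of the geometries, one comparison at a time: in electronic energy in the gas phase, the change from B3LYP-D3(BJ)/def2-SVP to B3LYP/6-31G(d)//B3LYP-D3(BJ)/def2-SVP raises the barrier, counted from the separated molecules, by 13.2 kcal/mol. The second comparison: in electronic energy in the gas phase, the change from B3LYP-D3(BJ)/def2-SVP to M06-2X/6-31G(d)//B3LYP-D3(BJ)/def2-SVP raises the barrier, counted from the separated molecules, by 4.7 kcal/mol. The third: in electronic energy in the gas phase, the change from B3LYP-D3(BJ)/def2-SVP to ωB97X-D/def2-TZVP//B3LYP-D3(BJ)/def2-SVP raises the barrier, counted from the separated molecules, by 8.4 kcal/mol.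

Last, where the step leads. The path ends with a reaction energy in electronic energy between the minima at the two ends of the path at ωB97M-V/def2-TZVP//B3LYP-D3(BJ)/def2-SVP in the gas phase that comes to -40.9 kcal/mol. The same minima show a reaction energy in electronic energy between the minima at the two ends of the path at B3LYP-D3(BJ)/def2-SVP in the gas phase that comes to -33.2 kcal/mol. The two sides also have a reaction energy in electronic energy between the separate, relaxed molecules of the two sides at ωB97M-V/def2-TZVP//B3LYP-D3(BJ)/def2-SVP in the gas phase that comes to -48.3 kcal/mol. The blind forecast of -45.0 kcal/mol for the reaction energy in electronic energy between the separate, relaxed molecules of the two sides at ωB97M-V/def2-TZVP//B3LYP-D3(BJ)/def2-SVP in the gas phase came out 3.3 kcal/mol too high.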